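On seeing a thiolate anion beside a primary alkyl bromide, the forecaster thought of a bimolecular elimination with the departing hydrogen and the bromine in the anti arrangement. The forecaster reasoned that this alignment should let the orbital developing on one carbon overlap with the one emptying on its neighbour as bromide leaves. The forecaster judged bromide an excellent leaving group, so the carbon-bromine bond was expected to be stretched at the saddle point. The forecaster pictured the sulfur anion as a soft base of moderate pull, so the proton should be less than midway in its transfer there. On the carbon side the bond to the hydrogen was therefore expected to be lengthened beyond its normal value, and the new bond to sulfur was expected to be still longer than in the thiol product. Weighing these shifts, the forecaster concluded that the transition state would be central. For the barrier the forecaster argued that a weak base should make the abstraction costly, that a primary carbon should offer no extra support for positive character, and that the polar medium should damp the anion.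

The drawn structures fix the bookkeeping. In the reaction `C[S-:8].[CH3:5][CH2:4][Br:6]>>C[SH:8].[CH2:5]=[CH2:4].[Br-:6]`, S8-H5 forms, H5-C5 breaks, C4-Br6 breaks, and C5-C4 rises to a double bond. For the names used below, partner A is `C[S-:8]`, which bears S8, and partner B is `[CH3:5][CH2:4][Br:6]`, which bears C4, C5, Br6 and H5.

Geometry comes next, starting with the proton in flight. The optimised saddle point, of anti shape, has a single imaginary frequency of 303i cm-1. On the sulfur side it shows S8-H5 at 1.89 Å at the transition state, against S8-H5 at 1.35 Å at the product end of the path. The blind forecast of 1.66 Å for S8-H5 at the transition state is 0.23 Å shorter than the calculated value. On the carbon side the calculation starts with H5-C5 at 1.10 Å at the reactant end of the path and arrives at H5-C5 at 1.23 Å at the transition state. For this second distance, the forecast of 1.36 Å for H5-C5 is 0.13 Å longer than the calculated value and counts as a hit. The leaving group goes from C4-Br6 at 2.00 Å at the reactant end of the path to C4-Br6 at 2.65 Å at the transition state.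

How far each bond has come is a question of bond orders; by bond order is meant the Wiberg bond order in the IAO basis, by charge the IAO charge, at B3LYP-D3(BJ)/ma-def2-SVP (with p functions on hydrogen). For the proton transfer, S8-H5 has covered 28% of the way to its product bond order at the transition state, and H5-C5 has covered 32% of the way to its product bond order. For the departure of bromide, C4-Br6 has covered 65% of the way to its product bond order. On average the three forming and breaking bonds stand at 41% of their change in bond order. As to where the saddle point lies along the path, the blind forecast that the transition state would be central holds: the transition state is central.

What remains is the height of the climb. The convention is this: barriers are counted from the complex of the two partners; the geometries were optimised in that medium too; unless something else is named they are given in electronic energy, in a conductor-like polarizable continuum model of acetonitrile, at ωB97M-V/def2-TZVP//B3LYP-D3(BJ)/ma-def2-SVP (with p functions on hydrogen). From the separated molecules the computed profile has a barrier in electronic energy above the separated molecules at B3LYP-D3(BJ)/ma-def2-SVP (with p functions on hydrogen) in a conductor-like polarizable continuum model of acetonitrile that comes to 11.6 kcal/mol. The climb ends in a -16.0 kcal/mol reaction energy in electronic energy between the minima at the two ends of the path at ωB97M-V/def2-TZVP//B3LYP-D3(BJ)/ma-def2-SVP (with p functions on hydrogen) in a conductor-like polarizable continuum model of acetonitrile. From the complex, the calculation finds a barrier in electronic energy above the complex of the two partners at ωB97M-V/def2-TZVP//B3LYP-D3(BJ)/ma-def2-SVP (with p functions on hydrogen) in a conductor-like polarizable continuum model of acetonitrile that comes to 22.1 kcal/mol. The blind forecast of 23.0 kcal/mol for the barrier in electronic energy above the complex of the two partners at ωB97M-V/def2-TZVP//B3LYP-D3(BJ)/ma-def2-SVP (with p functions on hydrogen) in a conductor-like polarizable continuum model of acetonitrile lies 0.9 kcal/mol over the calculated value and counts as a hit.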